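`C[Si](C)(C)/[CH:2]=[CH:8]/[CH:3]=[CH2:1].N#C[C:5]#[CH:4]>>C[Si](C)(C)[C@H:2]1[CH:8]=[CH:3][CH2:1][C:5](C#N)=[CH:4]1`

`COB(OC)/[CH:2]=[CH:8]/[CH:3]=[CH2:1].N#C[C:5]#[CH:4]>>COB(OC)[C@@H:2]1[CH:8]=[CH:3][CH2:1][C:5](C#N)=[CH:4]1`

Read from left to right, both reactions drawn here are of one class: each is a Diels-Alder reaction with an alkyne as the dienophile.

The single change between the two structures is the group on C2: the trimethylsilyl member has a trimethylsilyl group there, joined through silicon, and the dimethoxyboryl member has a dimethoxyboryl group, joined through boron, with two methoxy groups on that boron. Each diene is a chain of four carbons, C2, C8, C3 and C1 in that order, with double bonds at C8-C2 and C1-C3, and C1 is a bare methylene end. The alkyne is the same molecule in both members: C4 carries a hydrogen, C5 carries a cyano group, and a triple bond joins the two. Two new bonds form, C1-C5 and C2-C4, and no link between atoms breaks outright. C8-C2 and C1-C3 drop to single bonds, C3-C8 rises to a double bond, and C5-C4 drops to a double bond. The changed group stands directly on C2, an atom that gains one of the new bonds. Each product is a ring of six carbons with double bonds at C3-C8 and C5-C4. In it, C2 holds the changed group and one hydrogen, C1 is a ring methylene, and C5 keeps the cyano group.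

Electronic energy and the level B3LYP-D3(BJ)/def2-SVP apply to every barrier here; at 1.0 kcal/mol or less a gap counts as too close to call; the two barriers have the same kind of zero: the separated molecules; one set of geometries, from the gas phase, serves both media.

In the gas phase, the trimethylsilyl member has a barrier of 13.6 kcal/mol and the dimethoxyboryl member one of 14.4 kcal/mol; with 0.8 kcal/mol between the two, the barriers are too close to call.

In a conductor-like polarizable continuum model of acetonitrile the calculation gives 12.9 kcal/mol for the trimethylsilyl member and 15.0 kcal/mol for the dimethoxyboryl member; the gap is 2.1 kcal/mol, and the lower barrier is the trimethylsilyl member's.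

Going from the gas phase to the conductor-like model of acetonitrile, the barrier of the trimethylsilyl member moves by -0.7 kcal/mol, that of the dimethoxyboryl member by +0.6 kcal/mol; the gap between the two, counted as the dimethoxyboryl member's barrier less the trimethylsilyl member's, changes from +0.8 kcal/mol to +2.1 kcal/mol, by 1.3 kcal/mol.

With 89 pairs of 121 reactions of this class counted, a single barrier moves by a median of 0.9 kcal/mol, the gap of a pair by a median of 0.4 kcal/mol, signs left aside; eight of ten gaps stay within 0.9 kcal/mol; the order that is called in the gas phase, in 55 pairs, stands in the conductor-like model of acetonitrile in 51, is turned round in none and is too close to call in 4; this pair is among those counted.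

For a further pair of this class, the gap in the conductor-like model of acetonitrile is usually found within 0.9 kcal/mol of the gap in the gas phase; against a gap's 0.4 kcal/mol, a barrier's own median move is 0.9 kcal/mol: twice as much or more; these numbers leave aside how near the continuum model comes to the truth.

The gap of this pair moves by 1.3 kcal/mol, which lies beyond the 0.9 kcal/mol that covers eight cases of ten; the order of the two is too close to call in the gas phase and called in the conductor-like model of acetonitrile, with the trimethylsilyl member the lower.

How often such an estimate holds was counted on some computed cases of the class; for further cases it may hold less often.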